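Which way round does this alkyne add to this sulfine, and how high is the barrier each way?

That is a good question to take slowly, and we begin with what the drawings show, before any number. One partner is `C[C:1](C)=[S+:3][O-:4]`. C1 carries two methyl groups and is double-bonded to S3, which has a formal plus charge. S3 is joined to O4, which has a formal minus charge. The three atoms make a chain, and its two ends, C1 and O4, are the atoms that will bond to the alkyne.

The other partner is `C[C:2]#[C:5]C1OCCO1`. C2 and C5 are joined by the triple bond. C2 carries a methyl group. C5 carries a dioxolane, a five-membered ring with two oxygen atoms, attached through the ring carbon that bears both oxygens. The two ends of the triple bond carry different groups, so the alkyne can be turned two ways.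

That gives the fork. Path 1 is the reaction `C[C:1](C)=[S+:3][O-:4].C[C:2]#[C:5]C1OCCO1>>C[C:1]1(C)[S:3][O:4][C:5](C2OCCO2)=[C:2]1C`. Here C1-C2 forms and O4-C5 forms, so the dioxolane ends up on the carbon bonded to O4. Path 2 is the reaction `C[C:1](C)=[S+:3][O-:4].C[C:2]#[C:5]C1OCCO1>>C[C:1]1(C)[S:3][O:4][C:2](C)=[C:5]1C1OCCO1`. Here C1-C5 forms and O4-C2 forms, so the dioxolane ends up on the carbon bonded to C1. In both products C1, S3, O4 and the two alkyne carbons make a five-membered ring. In both, two new bonds form, C2-C5 drops to a double bond and C1-S3 drops to a single bond.

Now, what might one foresee from these drawings alone? The forecaster reasoned that C1 with its two methyl groups would approach C5 and its dioxolane only at a price. Pairing C1 with C2 should cost far less, and the forecaster thought that the small oxygen end could reach C5 comfortably. It reasoned that this effect would outweigh a small electronic pull toward path 2. The forecaster expected that path 1 would have the lower barrier. The forecaster also guessed a size for the gap between the two barriers.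

Energies are given in electronic energy at ωB97M-V/def2-TZVP//B3LYP-D3(BJ)/def2-SVP in the gas phase, unless something else is named, and a barrier is counted from the separated molecules. The blind forecast that path 1 would have the lower barrier does not hold: the barrier in electronic energy above the separated molecules at ωB97M-V/def2-TZVP//B3LYP-D3(BJ)/def2-SVP in the gas phase on path 2, 20.9 kcal/mol, is lower than that on path 1, 24.7 kcal/mol. On the size of the gap between the two paths, the blind forecast of 2.0 kcal/mol for the gap by which path 1 would lie below the other, both barriers taken in electronic energy above the separated molecules at ωB97M-V/def2-TZVP//B3LYP-D3(BJ)/def2-SVP in the gas phase, came out 5.8 kcal/mol too large.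

Let us now look at the structures behind those barriers. At the transition state of either path the reacting atoms form a ring of five atoms, and the useful question is how far apart its new partners still stand. Bond orders are Wiberg bond orders in the IAO basis, at B3LYP-D3(BJ)/def2-SVP. Take path 1 to begin with: its transition state has C1-C2 at 2.31 Å and O4-C5 at 2.09 Å at the transition state of path 1. Turn the alkyne round, and the transition state of path 2 has C1-C5 at 2.26 Å and O4-C2 at 2.15 Å at the transition state of path 2. The transition state is early in both paths.

Put the two side by side and the verdict can be stated in full. Path 2 is favoured over path 1, of the paths computed, and the barrier in electronic energy above the separated molecules at ωB97M-V/def2-TZVP//B3LYP-D3(BJ)/def2-SVP in the gas phase of path 1 lies 3.8 kcal/mol above that of path 2.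

What, then, can we compare between the two saddle points? Begin with how far the forming bonds have come. The mean share of their change in bond order that the two forming bonds have made at the transition state of path 2, 30%, and that at the transition state of path 1, 30%, are about the same. Next, how evenly do the two forming bonds share that progress? The synchronicity at the transition state of path 2, 0.90, is smaller than that at the transition state of path 1, 0.96.

We can also compare the two ring products, each measured against the separated starting molecules. The reaction energy in electronic energy between the separate, relaxed molecules of the two sides at ωB97M-V/def2-TZVP//B3LYP-D3(BJ)/def2-SVP in the gas phase on path 2, -51.5 kcal/mol, is lower than that on path 1, -47.3 kcal/mol.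

One last question: how do the barriers look at the level used for the geometries? The barrier in electronic energy above the separated molecules at B3LYP-D3(BJ)/def2-SVP in the gas phase on path 1, 15.0 kcal/mol, is higher than that on path 2, 10.2 kcal/mol.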